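In `Clc1cccc(/[CH:5]=[CH:2]\[CH2:6][SiH3:7])c1>>Clc1cccc([C@@H:5]([SiH3:7])[CH:2]=[CH2:6])c1` you have to form Si7-C5 and break Si7-C6. The step drawn here, read from left to right, is a 1,3-silyl shift of an allylsilane.

What is the starting molecule? Take the three-carbon chain C5, C2, C6, with a double bond between C5 and C2. C5 carries one hydrogen and a benzene ring, and that ring bears a chlorine meta to the chain. C2 carries one hydrogen. C6 is a methylene carbon, and it is bonded to Si7, the silicon of a silyl group with three hydrogens. Across the double bond, the benzene ring on C5 and the methylene carbon C6 on C2 are drawn cis. The reactant, as drawn, has no stereocentre.

Where does the silyl group have to go? It starts on one end of the chain and finishes on the other: C6 gives it up and C5 takes it, while C2 stays in the middle and never bonds to silicon. What happens to the double bond? It changes place: C6-C2 rises to a double bond, and C2-C5 drops to a single bond. What stays untouched? The benzene ring, its chlorine and the three hydrogens on Si7 appear in both structures unchanged.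

So what is new in the product? C5 now bears Si7, and with its hydrogen, the benzene ring and C2 it holds four different groups: a stereocentre, drawn with one defined configuration. C2 and C6 make up a vinyl group, with C6 as its methylene end.

B3LYP-D3(BJ)/def2-SVP, gas phase, for energies, geometries and harmonic frequencies alike; in this class one molecule passes through the saddle point, and both barriers count from the reactant at its lowest located minimum. Vibrations keep half a quantum each even at absolute zero: the zero-point energy; its change on the way to the saddle point goes into the barrier. In electronic energy 48.6 kcal/mol, with zero-point energy 47.4 kcal/mol: this reaction's correction comes to -1.2 kcal/mol. In the 145 reactions counted for this class the median correction is -1.1 kcal/mol, four in five from -1.3 kcal/mol to -0.9 kcal/mol. Taking 1.1 kcal/mol off the electronic barrier of each of these reactions gave the one with zero-point energy to within 0.2 kcal/mol in at least four cases in five: the margin to keep. Here: 47.5 kcal/mol with the median correction, 47.4 kcal/mol by the calculation: 0.1 kcal/mol apart, inside the margin.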